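Bonds to make and break in `[BH3-:3][NH3+:4].COCC[CH:2]=[O:1]>>[BH2:3][NH2:4].COCC[CH2:2][OH:1]`: H4-O1 and H3-C2 form, H4-N4 and B3-H3 break. So two bonds form and two break, and all four belong to two hydrogens: H3 starts on boron B3 and ends on carbon C2, while H4 starts on nitrogen N4 and ends on oxygen O1. C2 and O1 are the two ends of the carbonyl group of the aldehyde, so each hydrogen has its own end of the same double bond to land on. C2-O1 drops to a single bond, and O1 becomes the oxygen of an alcohol. C2 has one hydrogen in the aldehyde and two in the alcohol.

Now the ammonia borane side. On the left of the arrow B3 has four bonds, three to hydrogen and one to N4, and is drawn with a formal minus. N4 also has four bonds, three to hydrogen and one to B3, and is drawn with a formal plus. On the right each of them has three bonds, and the formal charges are gone. B3-N4 is drawn as a single line on both sides of the arrow, and I leave it at that.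

C2 is bonded to a chain of two methylene carbons, an ether oxygen and a methyl group, and none of those atoms is among the changes. Each partner is neutral overall as drawn, and so is each product. All of this belongs to one saddle point. So how high is it?

No structure was relaxed in a solvent: each number there rests on single points at the gas-phase geometries and is set against the gas phase; energies are electronic, at B3LYP-D3(BJ)/def2-SVP, the barrier counted from the complex of the two partners; 0.5 kcal/mol or less counts as about the same. The calculation gives the step a barrier of 11.7 kcal/mol in the gas phase. The conductor-like model raises the barrier by 2.5 kcal/mol in acetonitrile and raises it by 1.4 kcal/mol in toluene. SMD raises the barrier by 3.8 kcal/mol in acetonitrile and raises it by 1.7 kcal/mol in toluene. The two continuum models part most for acetonitrile: SMD gives a barrier 1.3 kcal/mol higher than the conductor-like model. The charges are IAO charges. The named atoms are the aldehyde carbon C2 and oxygen O1, boron B3, nitrogen N4, H3 on boron and H4 on nitrogen as drawn; H4-O1 and H3-C2 form, H4-N4 and B3-H3 break, and C2-O1 drops to a single bond. At the transition state the named atoms bear about as much charge, signs aside, as at the reactant end of the path: within 0.10 e. Take the 8,461 steps computed alike whose named atoms bear about as much charge, signs aside, at the transition state, within 0.10 e: in every 100 of them acetonitrile in the conductor-like model lowers the barrier in 54, leaves it about the same in 33 and raises it in 13; this step is among the 13 with the higher barrier; in SMD acetonitrile raises this step's barrier.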